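What sits on the reacting atoms? In `COC(=O)[N:3]=[N+:2]=[N-:1].CC(C)(C)[C:4]#[C:6]C>>COC(=O)[n:3]1[n:2][n:1][c:6](C)[c:4]1C(C)(C)C`, N3 of the azide carries the ester group, C4 of the alkyne carries the tert-butyl group, and C6 carries a methyl group, while N1 at the far end of the azide carries no group at all. The new bonds are N3-C4 and N1-C6. They close a ring of five atoms, so the ester group and the tert-butyl group end up on adjacent ring atoms.

As drawn, from left to right, this step is a 1,3-dipolar cycloaddition of an azide to an alkyne.

What could be said before any calculation? The forecaster reasoned that the ester group on N3 would withdraw electron density from the azide. The two alkyl groups should raise the donor orbital of the alkyne, and that pairing should keep the barrier from climbing far above that of the bare parent reaction. The forecaster expected a cost on the other side, where the tert-butyl carbon and the ester-bearing nitrogen would have to approach each other at N3-C4. It reasoned that counting from the weakly bound complex would add to the apparent barrier. The forecaster expected the reaction to release energy because a triple bond and a dipole would give way to a ring with two new sigma bonds. It judged that the two neighbouring groups in the product would trim this only in part.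

How high, then, is the saddle point, and counted from where? What follows is electronic energy at ωB97M-V/def2-TZVP on geometries from B3LYP-D3(BJ)/def2-SVP in the gas phase, with each barrier counted from the complex of the two partners, wherever nothing else is named. The calculation finds a barrier of 25.1 kcal/mol at ωB97M-V/def2-TZVP//B3LYP-D3(BJ)/def2-SVP in the gas phase, in electronic energy, above the complex of the two partners. The blind forecast of 28.0 kcal/mol for the barrier in electronic energy above the complex of the two partners at ωB97M-V/def2-TZVP//B3LYP-D3(BJ)/def2-SVP in the gas phase lies 2.9 kcal/mol over the calculated value.

Is that one number the whole answer, though? It depends on the kind of energy one asks for. The first correction to examine is zero-point motion, which leaves a barrier of 24.9 kcal/mol at ωB97M-V/def2-TZVP//B3LYP-D3(BJ)/def2-SVP in the gas phase, in electronic energy with zero-point energy, above the complex of the two partners. Thermal terms come next, and with them the step has a barrier of 24.0 kcal/mol at ωB97M-V/def2-TZVP//B3LYP-D3(BJ)/def2-SVP in the gas phase, in enthalpy, above the complex of the two partners.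

The quantity that transition-state theory puts into a rate constant comes next: the thermodynamic cost of reaching the saddle point at a given temperature and pressure. For this step the value is a barrier of 26.8 kcal/mol at ωB97M-V/def2-TZVP//B3LYP-D3(BJ)/def2-SVP in the gas phase, in free energy (harmonic, 1 atm), above the complex of the two partners. At B3LYP-D3(BJ)/def2-SVP in the gas phase, free energy (harmonic, 1 atm) in place of electronic energy raises the barrier, counted from the complex of the two partners, by 1.7 kcal/mol. What of the low modes? Their treatment brings a barrier of 26.0 kcal/mol at ωB97M-V/def2-TZVP//B3LYP-D3(BJ)/def2-SVP in the gas phase, in free energy (low modes after Grimme, 1 atm), above the complex of the two partners. The standard state remains to be checked: the harmonic treatment gives a barrier of 26.8 kcal/mol at ωB97M-V/def2-TZVP//B3LYP-D3(BJ)/def2-SVP in the gas phase, in free energy (harmonic, 1 M), above the complex of the two partners, and the low-mode treatment gives a barrier of 26.0 kcal/mol at ωB97M-V/def2-TZVP//B3LYP-D3(BJ)/def2-SVP in the gas phase, in free energy (low modes after Grimme, 1 M), above the complex of the two partners.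

Where does the step lead? The calculation holds a reaction energy of -52.4 kcal/mol at B3LYP-D3(BJ)/def2-SVP in the gas phase, in electronic energy, between the minima at the two ends of the path. It also holds a reaction energy of -54.5 kcal/mol at ωB97M-V/def2-TZVP//B3LYP-D3(BJ)/def2-SVP in the gas phase, in electronic energy, between the minima at the two ends of the path. The blind forecast of -55.0 kcal/mol for the reaction energy in electronic energy between the minima at the two ends of the path at ωB97M-V/def2-TZVP//B3LYP-D3(BJ)/def2-SVP in the gas phase lies 0.5 kcal/mol under the calculated value and counts as a hit.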